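`Fc1ccc([N:6]=[N+:8]=[N-:4])cc1.COC[C:9]#[CH:3]>>COC[c:9]1[n:6](-c2ccc(F)cc2)[n:8][n:4][cH:3]1`

`Fc1c(F)c(F)c([N:6]=[N+:8]=[N-:4])c(F)c1F.COC[C:9]#[CH:3]>>COC[c:9]1[n:6](-c2c(F)c(F)c(F)c(F)c2F)[n:8][n:4][cH:3]1`

Taken from left to right as drawn, each of the two reactions is a 1,3-dipolar cycloaddition of an azide to an alkyne.

The 4-fluorophenyl member and the pentafluorophenyl member share the alkyne on the left-hand side: terminal C3 with its hydrogen, triple-bonded to C9, and C9 carrying a methoxymethyl group. The other left-hand molecule in each is an aryl azide, a chain of three nitrogens. N6 bears the aryl ring, N8 in the middle has a formal plus charge, and N4 at the end has a formal minus charge.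

Right-hand side, both members: one molecule, a five-membered ring of three nitrogens and two carbons. Going round it: N6, N8, N4, C3, C9, back to N6. Neither N8 nor N4 has a formal charge there. New bonds on this side: N6-C9 and N4-C3. Nothing drawn between two atoms is gone entirely; C9-C3 is a triple bond on the left and a ring bond on the right.

The one thing to keep track of is the aryl group on N6. In the 4-fluorophenyl member, its ring has one fluorine, on the carbon opposite the one bound to N6. In the pentafluorophenyl member, all five of the other ring carbons carry fluorine. On the left-hand side this group sits directly on N6, an atom that takes on a new bond. On the right-hand side it sits on that same atom, now a ring atom, next to C9.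

The structures of reactants and products were optimised once, at B3LYP-D3(BJ)/def2-SVP, and both levels use them; gas phase and electronic energy are common to the four reaction energies; lower means more negative or less positive, and a lower member is named only where the two differ by more than 1.0 kcal/mol; one definition serves both members: right-hand side less left-hand side, taken between the separate, relaxed molecules of the two sides.

The 4-fluorophenyl member has a reaction energy of -67.2 kcal/mol at B3LYP/def2-SVP, the pentafluorophenyl member one of -65.3 kcal/mol; the two differ by 1.9 kcal/mol, with the 4-fluorophenyl member the lower.

The 4-fluorophenyl member's reaction energy at B3LYP-D3(BJ)/def2-SVP amounts to -74.7 kcal/mol, the pentafluorophenyl member's to -73.9 kcal/mol; with a difference of 0.8 kcal/mol no lower member is named.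

On paper, the pentafluorophenyl member's reaction forwards and the 4-fluorophenyl member's backwards add up to an exchange, whose energy is the pentafluorophenyl member's reaction energy less the 4-fluorophenyl member's.

On going from B3LYP/def2-SVP to B3LYP-D3(BJ)/def2-SVP the reaction energy of the 4-fluorophenyl member shifts by -7.5 kcal/mol, the one of the pentafluorophenyl member by -8.6 kcal/mol: the difference goes from +1.9 kcal/mol to +0.8 kcal/mol, a change of 1.1 kcal/mol.

In this class, where 697 pairs of 504 reactions are counted, a pair's difference changes by a median of 0.5 kcal/mol, against 6.4 kcal/mol for a reaction energy alone, both as sizes; in eight pairs out of ten the change is 1.0 kcal/mol or less; for the 446 pairs that can be ranked at B3LYP/def2-SVP, the ranking at B3LYP-D3(BJ)/def2-SVP is the same in 388, reversed in 4 and too close to call in 54; this pair is one of the pairs counted for the class.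

In the case of one more pair from this class, the difference at B3LYP-D3(BJ)/def2-SVP can be put equal to the one at B3LYP/def2-SVP, a rule that is off by 1.0 kcal/mol or less eight times out of ten; in 388 of the 446 ranked pairs the lower member stays the same; for a single reaction energy the median shift is 6.4 kcal/mol: at least twice a difference's 0.5 kcal/mol; what is measured is the change of level, not the error of either level.

Carried over unchanged, this pair's difference would be off by 1.1 kcal/mol, outside the 1.0 kcal/mol allowed; the ranking that can be given at B3LYP/def2-SVP, with the 4-fluorophenyl member lower, is too close to call at B3LYP-D3(BJ)/def2-SVP.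

How often such an estimate holds was counted on some computed cases of the class; for further cases it may hold less often.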